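`CC/[CH:7]=[N+:5](\C)[CH2-:9].c1cc([C:1]#[CH:6])co1`

Read from the drawing, the partner common to both reactions, `[CH2-:9]/[N+:5](C)=[CH:7]/CC`, has an ethyl group on C7, a methyl group on N5 and a bare methylene end at C9. It meets a terminal alkyne, and the two reactions differ only in the group on C1 of that alkyne. In the 3-furyl member, `[CH:6]#[C:1]c1ccoc1`, the ring stands directly on C1. In the (methoxycarbonyl)methyl member, `[CH:6]#[C:1]CC(=O)OC`, a methylene stands on C1 and the ester group hangs on that methylene. C6 carries a hydrogen in both. The reaction as drawn for the 3-furyl member is `CC/[CH:7]=[N+:5](\C)[CH2-:9].c1cc([C:1]#[CH:6])co1>>CC[C@H:7]1[N:5](C)[CH2:9][CH:6]=[C:1]1c1ccoc1`. C7-C1 forms and C9-C6 forms, so a ring of five atoms closes. The varied group therefore sits on an atom that gains a bond.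

The forecaster reasoned that the methylene would insulate the ester from the triple bond, and that the group would act much like an alkyl group with a weak inductive pull. The forecaster thought the directly attached ring would lower the alkyne's empty orbital, and that it would spread out whatever character developed at C1. The forecaster expected the 3-furyl member to have the lower barrier by a moderate margin.

The setting, unless another is named: electronic energy, ωB97M-V/def2-TZVP//B3LYP-D3(BJ)/def2-SVP, the gas phase, with a barrier measured from the separated molecules. On the direction of the effect, the blind forecast that the 3-furyl member would have the lower barrier does not hold: the barrier in electronic energy above the separated molecules at ωB97M-V/def2-TZVP//B3LYP-D3(BJ)/def2-SVP in the gas phase for the 3-furyl member, -3.1 kcal/mol, is higher than that for the (methoxycarbonyl)methyl member, -5.2 kcal/mol. The blind forecast of 2.0 kcal/mol for the gap by which the 3-furyl member would lie below the other, both barriers taken in electronic energy above the separated molecules at ωB97M-V/def2-TZVP//B3LYP-D3(BJ)/def2-SVP in the gas phase, came out 4.1 kcal/mol too large. Across the pair, the barrier in electronic energy above the separated molecules at ωB97M-V/def2-TZVP//B3LYP-D3(BJ)/def2-SVP in the gas phase of the 3-furyl member lies 2.1 kcal/mol above that of the (methoxycarbonyl)methyl member.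

The transition states come next, and in each member the reacting atoms form a ring of five atoms. The varied group stands on C1. The bond to ask about is therefore the one that C1 makes, C7-C1. In the optimised structures, C7-C1 at the transition state of the 3-furyl member, 2.70 Å, is longer than that bond at the transition state of the (methoxycarbonyl)methyl member, 2.60 Å. The other new bond is C9-C6. Within each member, C9-C6 at the transition state of the 3-furyl member, 2.49 Å, is shorter than C7-C1, 2.70 Å, and C9-C6 at the transition state of the (methoxycarbonyl)methyl member, 2.52 Å, is shorter than C7-C1, 2.60 Å. By bond order is meant the Wiberg bond order in the IAO basis, at B3LYP-D3(BJ)/def2-SVP. At the transition state of the (methoxycarbonyl)methyl member, C9-C6 and C7-C1 are about equally far along. The two members are about the same in the C9-C6 distance, the share of its change in bond order that C7-C1 has made and the share of its change in bond order that C9-C6 has made, all at the transition state. The transition state is early in both members.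

At the end of the step, the reaction energy in electronic energy between the separate, relaxed molecules of the two sides at ωB97M-V/def2-TZVP//B3LYP-D3(BJ)/def2-SVP in the gas phase for the (methoxycarbonyl)methyl member, -94.1 kcal/mol, and that for the 3-furyl member, -93.4 kcal/mol, are about the same. The barrier in electronic energy above the separated molecules at B3LYP-D3(BJ)/def2-SVP in the gas phase for the 3-furyl member, -5.8 kcal/mol, is higher than that for the (methoxycarbonyl)methyl member, -8.2 kcal/mol.

Does the barrier go along with the C7-C1 distance at the transition state?

In this pair the lower barrier in electronic energy above the separated molecules at ωB97M-V/def2-TZVP//B3LYP-D3(BJ)/def2-SVP in the gas phase goes with the shorter C7-C1 distance at the transition state.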